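Exam question: which path and which barrier carry this reaction from left to right, `C[C:2]([CH3:5])=[C:7](C)[C:6](c1ccc(Cl)cc1)=[O:3]>>C[C:2](=[CH2:5])/[C:7](C)=[C:6](/c1ccc(Cl)cc1)[OH:3]`?

C5 is a methyl carbon bearing H5 and bonded to C2. C2 carries another methyl group and is double-bonded to C7. C7 carries a methyl group of its own and is bonded to C6. C6 is the carbonyl carbon, bearing O3 and a chlorophenyl ring. As drawn, the H5-O3 bond forms and the H5-C5 bond breaks. C5-C2 and C7-C6 each rise to a double bond, while C2-C7 and C6-O3 each drop to a single bond.

As drawn, from left to right, this step is a [1,5] sigmatropic shift of hydrogen from a methyl group, cis to the carbonyl group, to the oxygen of an enone or enal, giving a dienol.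

From these structures one would expect a path of one stage through a single cyclic transition state with no hidden intermediate. The forecaster reasoned that carbon-hydrogen cleavage and oxygen-hydrogen formation would be coupled there. The forecaster argued that the step should be clearly uphill because a strong carbon-oxygen double bond would be traded for a weaker carbon-carbon double bond plus a hydroxyl. An uphill step should place the transition state late. The hydrogen would then stand closer to O3 than to C5 at the crest. The forecaster concluded that H5-C5 would change before H5-O3 along the path. The forecaster judged the barrier intrinsically high because the methyl hydrogen would not be acidic (a mistaken premise, since it is an enolizable γ hydrogen of an enone) and the ring would be rather small for the transfer. The uphill cost should come on top of that.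

For the numbers that come next, the level is B3LYP-D3(BJ)/def2-SVP in the gas phase, the energies are given in electronic energy and a barrier is counted from the minimum at the reactant end of the path, unless something else is named. The bond orders are of Wiberg's kind, in the IAO basis.

Near the reactant end, for H5 between C5 and O3, the point at 2% of the stretch of the path in which the bonds change has an electronic energy at B3LYP-D3(BJ)/def2-SVP in the gas phase of 10.0 kcal/mol above the minimum at the reactant end of the path, with 1.87 Å for H5-O3 (bond order 0.04), 1.10 Å for H5-C5 (0.89).

Where does the transition state lie? 45% of the stretch of the path in which the bonds change lies before the transition state. The blind forecast that the transition state would be late does not hold: at the transition state the two forming and breaking bonds stand, on average, at 54% of their change in bond order; under 40% counts as early and over 60% as late, so it is central; the per cent of the stretch measures something else, the place on the way.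

How do H5-C5 and H5-O3 compare at that point? At the transition state, H5-C5 and H5-O3 are about equally far along. Concerning the sequence, the blind forecast that H5-C5 would change before H5-O3 along the path stays open: the calculation does not settle it.

How high is the barrier? At the crest the calculation gives a barrier of 31.9 kcal/mol at ωB97M-V/def2-TZVP//B3LYP-D3(BJ)/def2-SVP in the gas phase, in electronic energy, above the minimum at the reactant end of the path. The path's own figure is a barrier of 27.9 kcal/mol at B3LYP-D3(BJ)/def2-SVP in the gas phase, in electronic energy, above the minimum at the reactant end of the path. The blind forecast of 42.0 kcal/mol for the barrier in electronic energy above the minimum at the reactant end of the path at B3LYP-D3(BJ)/def2-SVP in the gas phase proved 14.1 kcal/mol too high.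

Taking the profile as a whole, the blind forecast that the path would run in one stage holds: the path has a single stage.

For H5-O3 and H5-C5 beyond the transition state, the point at 51% of the stretch of the path in which the bonds change has an electronic energy at B3LYP-D3(BJ)/def2-SVP in the gas phase of 26.6 kcal/mol above the minimum at the reactant end of the path, with 1.14 Å for H5-O3 (bond order 0.53), 1.47 Å for H5-C5 (0.32).

The point at 51% of that stretch is not the path's end: its energy stands 15.3 kcal/mol above the minimum at the product end of the path. The step carries an 11.3 kcal/mol reaction energy at B3LYP-D3(BJ)/def2-SVP in the gas phase, in electronic energy, between the minima at the two ends of the path.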